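`CN(C)[C:5](/[CH:2]=[CH:8]\[CH:7]=[CH2:9])=[CH2:6]`

A dimethylamino group stands on C5 in `CN(C)[C:5](/[CH:2]=[CH:8]\[CH:7]=[CH2:9])=[CH2:6]>>CN(C)[C:5]1=[CH:2][CH:8]=[CH:7][CH2:9][CH2:6]1`, and every other labelled carbon carries hydrogen alone. C5 is an inner carbon of an open chain of six, which runs C6, C5, C2, C8, C7, C9. The double bonds C5-C6, C8-C2 and C9-C7 alternate along this chain with the single bonds C2-C5 and C7-C8, so the reactant is a conjugated triene. The amino nitrogen is thus attached next to one chain end: C5 lies one bond from C6 and four bonds from C9. Both ends, C6 and C9, are unsubstituted methylene carbons. The inner double bond C8-C2 is drawn cis, with C5 and C7 on the same side of it. The two methyl groups on nitrogen appear unchanged on both sides of the arrow.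

Comparing the two sides of the arrow gives the bookkeeping. The product carries a new bond, C9-C6, which joins the two chain ends, and the chain has become a six-membered ring. One bond forms and none breaks, so reactant and product are isomers. The three double bonds of the triene have given way to two, C2-C5 and C7-C8, joined by the single bond C8-C2. The product is therefore a cyclohexadiene. The nitrogen stays on C5, now a ring carbon and still doubly bonded, to C2 in place of C6. C6 and C9 end up as the two adjacent saturated ring carbons. No hydrogen moves from one carbon to another. This is an electrocyclic ring closure, a single step from reactant to product. What does this closure cost?

No structure was relaxed in a solvent: each number there rests on single points at the gas-phase geometries and is set against the gas phase; energies are electronic, at B3LYP-D3(BJ)/def2-SVP, the barrier counted from the minimum at the reactant end of the path; 0.5 kcal/mol or less counts as about the same. For this ring closure the calculation finds a barrier of 19.9 kcal/mol in the gas phase. For acetonitrile, the conductor-like model lowers the barrier by 0.1 kcal/mol; SMD lowers it by 0.9 kcal/mol: the first counts as about the same as in the gas phase. For toluene, the conductor-like model leaves the barrier unchanged to the tenth of a kcal/mol; SMD lowers it by 0.8 kcal/mol: the first counts as about the same as in the gas phase. Between the two solvents in the conductor-like model the barrier differs by 0.1 kcal/mol, which counts as about the same. Charges are IAO charges. The labelled atoms are the six chain carbons C5, C2, C8, C7, C9 and C6, at which C9-C6 forms, C7-C8 and C2-C5 each rise to a double bond, and C9-C7, C8-C2 and C5-C6 each drop to a single bond. Signs aside, the labelled atoms bear about as much charge at the transition state as at the reactant end of the path. Take 100 steps computed alike whose labelled atoms bear about as much charge, signs aside, at the transition state: acetonitrile in the conductor-like model lowers the barrier in 48 of them, leaves it about the same in 35 and raises it in 17; this step is among the 35 with about the same barrier; in SMD acetonitrile lowers this step's barrier.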